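Bonds to make and break in `CS(=O)(=O)[C:5](C)=[CH2:7].FC(F)(F)[C:2](=[O:9])[O:6][OH:1]>>CS(=O)(=O)[C@@:5]1(C)[CH2:7][O:1]1.FC(F)(F)[C:2]([OH:9])=[O:6]`: C7-O1, C5-O1 and H1-O9 form, O1-H1 and O1-O6 break. Three others change order: O6-C2 rises to a double bond, C7-C5 drops to a single bond, C2-O9 drops to a single bond.

Note to self: read the labels slowly. On the alkene side, C5 is the substituted carbon: it carries a methyl group and the methylsulfonyl group, and it has no hydrogen. C7 is the methylene end. On the peracid side, C2 carries the trifluoromethyl group and the carbonyl oxygen O9. The chain then runs from C2 to O6, then to O1, and H1 is bonded to O1.

So O1 is the atom that travels. It starts bonded to O6 and H1 and ends bonded to C5 and C7, which closes a three-membered ring of C5, C7 and O1: the epoxide. The leftover part is trifluoroacetic acid, and this is where the bookkeeping is easy to get wrong. The hydrogen on the acid is the former H1 on O9, and O6 is now the carbonyl oxygen. The two oxygens on C2 swap roles. As drawn, H1 passes from O1 to O9, and O6 never carries it.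

Both reactants and both products are drawn neutral. C5 ends as a stereocentre: methyl, methylsulfonyl, C7 and O1 are four different groups on it, and the epoxide is drawn as one enantiomer. C7 keeps its two hydrogens. The sulfur group and the trifluoromethyl group change no bonds of their own. All eight bond changes belong to a single step.

Each number in a solvent rests on single points at the gas-phase geometries, in electronic energy at B3LYP-D3(BJ)/def2-SVP, and is set against the gas phase; the barrier is counted from the complex of the two partners; up to 0.5 kcal/mol counts as about the same.

The calculation gives this step a barrier of 15.6 kcal/mol in the gas phase.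

In acetonitrile the conductor-like model lowers the barrier by 1.9 kcal/mol and SMD lowers it by 2.1 kcal/mol.

In toluene the conductor-like model lowers the barrier by 1.0 kcal/mol and SMD lowers it by 1.1 kcal/mol.

Of the two solvents in the conductor-like model, acetonitrile gives the lower barrier, by 0.9 kcal/mol.

By charge is meant the IAO charge.

The named atoms are C5 and C7 of the alkene and C2, O9, O6, O1 and H1 of the peracid, and at them C7-O1, C5-O1 and H1-O9 form, O1-H1 and O1-O6 break, O6-C2 rises to a double bond, and C7-C5 and C2-O9 drop to single bonds.

At the transition state the named atoms bear 0.11 e more charge, signs aside, than at the reactant end of the path.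

In every 100 steps computed alike whose named atoms bear over 0.10 e more charge, signs aside, at the transition state, acetonitrile in the conductor-like model lowers the barrier in 62, raises it in 17 and leaves it about the same in 21: this step belongs to the 62 with the lower barrier; in SMD acetonitrile lowers this step's barrier.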